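`C[CH2:8][CH2:3][N+:4](C)(C)[CH-:2]c1ccco1`

The question asks how high the barrier of this step is, and how many different numbers can correctly be quoted for it.

C2 carries the negative formal charge and bears one hydrogen, a furan ring and N4. N4 carries the positive formal charge and holds two methyl groups besides C2 and C3. The two charged atoms are bonded directly to each other. C3 is a methylene carbon, and its neighbour C8 bears a methyl group and two hydrogens, one of them H8.

The reaction as drawn is `C[CH2:8][CH2:3][N+:4](C)(C)[CH-:2]c1ccco1>>C[CH:8]=[CH2:3].C[N:4](C)[CH2:2]c1ccco1`.

Reading across the arrow, H8 leaves C8 and ends on C2, so H8-C2 forms and H8-C8 breaks. C3-N4 breaks as well, and C8-C3 rises to a double bond. The left side shows one molecule with two formal charges; the right side shows two neutral molecules. One is the alkene, and the other is an amine in which N4 keeps both methyl groups and C2 now holds two hydrogens beside the furan ring.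

The step drawn here, read from left to right, is an alpha',beta elimination of a free ammonium ylide over five centres, the ylide carbon taking the beta hydrogen, giving an alkene and a tertiary amine.

Three questions are open. How high does the saddle point stand? From which minimum is it counted? How far does the value move when the level of theory changes on one fixed set of structures?

The left side holds one molecule, so the count starts from that molecule.

What follows is electronic energy at ωB97M-V/def2-TZVP on geometries from B3LYP-D3(BJ)/def2-SVP in the gas phase, with each barrier counted from the reactant at its lowest located minimum, wherever nothing else is named.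

For this ylide, the calculation finds a barrier of 21.4 kcal/mol above the reactant at its lowest located minimum, in electronic energy at ωB97M-V/def2-TZVP//B3LYP-D3(BJ)/def2-SVP in the gas phase.

A second starting point is on offer for the same saddle point, and with it the step carries a barrier of 21.4 kcal/mol above the minimum at the reactant end of the path, in electronic energy at ωB97M-V/def2-TZVP//B3LYP-D3(BJ)/def2-SVP in the gas phase.

The level of theory comes next, with the structures held fixed.

One set of structures, the saddle point and the minima on both sides as optimised at B3LYP-D3(BJ)/def2-SVP, gives a barrier in electronic energy above the reactant at its lowest located minimum in the gas phase of 9.4 kcal/mol at B3LYP-D3(BJ)/def2-SVP, 10.3 kcal/mol at B3LYP/6-31G(d), 20.5 kcal/mol at M06-2X/def2-TZVP, 18.8 kcal/mol at ωB97X-D/def2-TZVP and 21.4 kcal/mol at ωB97M-V/def2-TZVP.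

Three comparisons start from the level of the geometries.

In the first, going from B3LYP-D3(BJ)/def2-SVP to B3LYP/6-31G(d)//B3LYP-D3(BJ)/def2-SVP, in electronic energy in the gas phase, moves the barrier, counted from the reactant at its lowest located minimum, by 0.9 kcal/mol: the two values count as about the same.

In the second, going from B3LYP-D3(BJ)/def2-SVP to M06-2X/def2-TZVP//B3LYP-D3(BJ)/def2-SVP, in electronic energy in the gas phase, raises the barrier, counted from the reactant at its lowest located minimum, by 11.1 kcal/mol.

In the third, going from B3LYP-D3(BJ)/def2-SVP to ωB97X-D/def2-TZVP//B3LYP-D3(BJ)/def2-SVP, in electronic energy in the gas phase, raises the barrier, counted from the reactant at its lowest located minimum, by 9.4 kcal/mol.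

That leaves where the step leads.

The step has a reaction energy of -32.2 kcal/mol between the minima at the two ends of the path, in electronic energy at B3LYP-D3(BJ)/def2-SVP in the gas phase.

It also has a reaction energy of -31.4 kcal/mol between the minima at the two ends of the path, in electronic energy at ωB97M-V/def2-TZVP//B3LYP-D3(BJ)/def2-SVP in the gas phase.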